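Look at the two reacting centres in `O=C(C[N:9](CC)CC)O[C@@H]1C[C@H]2C([C@]1(C)CC2)(C)C.[Br:3][CH2:1]C=C>>[C@@]12(C)C(C)([C@H](C[C@H]2OC(C[N+:9](CC)(CC)[CH2:1]C=C)=O)CC1)C.[Br-:3]`. N9 carries two ethyl groups and a methylene that bears the ester group of a bridged bicyclic alcohol, and C1 carries the bromine Br3 and a vinyl group. Between the two sides of the arrow, the new bond N9-C1 forms and C1-Br3 breaks. Two neutral molecules stand on the left; on the right, N9 has a formal positive charge and Br3 is a bromide ion. The step is a substitution of halide by a tertiary amine.

How high is the barrier for this step? Which kind of energy does a quoted figure use, and from which zero is that figure counted? The coordinates and energies were computed with OrbMol v2, which is a neural network potential. In what comes next, barriers start from the isolated molecules, in gas-phase electronic energy, unless said otherwise. On that count, the step carries a barrier of 22.1 kcal/mol above the separated molecules, in electronic energy. The path was followed from a single starting conformer.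

Now the kind of energy. The treatment of low modes after Grimme gives each vibration an entropy between that of a harmonic oscillator and that of a free rotor, nearer the rotor the softer the vibration, while zero-point energy and enthalpy stay harmonic. With that treatment, free energy (298 K, 1 atm, low modes treated after Grimme) in place of electronic energy raises the barrier measured from the isolated molecules by 16.7 kcal/mol. The same saddle point then carries a barrier of 38.8 kcal/mol above the separate molecules, in free energy.

From where is the barrier counted? The separated molecules are one zero, and the two partners offer a second one. The electronic barrier is 9.9 kcal/mol higher from the complex of both partners than from the separated molecules. On the second zero, the step carries a barrier of 32.0 kcal/mol above the partners' complex, in electronic energy. Its companion figure is a barrier of 34.5 kcal/mol above the complex of the two partners, in free energy. The potential stands in for ωB97M-V/def2-TZVPD.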